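`O=[C:1]1[CH:7]=[C:5](c2ccccc2)[C@@H:6]1c1ccoc1`

You begin with the bonds around C1, C5, C6 and C7, the ones that have to be made and broken in this reaction: `O=[C:1]1[CH:7]=[C:5](c2ccccc2)[C@@H:6]1c1ccoc1>>O=[C:1]=[CH:7]/[C:5](c1ccccc1)=[CH:6]\c1ccoc1`. As drawn, from left to right, this step is an electrocyclic ring opening of a cyclobutenone to a vinylketene.

What do you see on the left? You see a four-membered ring made of C1, C7, C5 and C6. C1 is the carbonyl carbon of that ring, double-bonded to its oxygen and singly bonded to both C7 and C6. C7 carries one hydrogen and is double-bonded to C5. C5 carries the phenyl group. C6 carries one hydrogen and a furan ring, attached through a furan carbon that has no oxygen neighbour, and C6 is a stereocentre, drawn with one definite configuration.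

Which link between two atoms is lost? C1-C6 breaks, and the product is an open chain. Do you find a new link between two atoms that were apart on the left? You do not. What happens to the remaining ring bonds? C1-C7 rises to a double bond, and C1 then stands between two double bonds, one to its oxygen and one to C7, which gives the ketene end of the chain. C7-C5 drops to a single bond. C5-C6 rises to a double bond, with the arrangement of its substituents as the drawing on the right gives it.

The geometries are those optimised in the gas phase, and a solvent model enters by single-point energies on them; the zero of every barrier is the reactant at its lowest located minimum; the barriers told here are electronic energies, all at B3LYP-D3(BJ)/def2-SVP. The barrier of this step is 25.6 kcal/mol in the gas phase, 26.5 kcal/mol in a conductor-like polarizable continuum model of toluene; the shift with the change of medium is +0.9 kcal/mol. Across the 919 steps counted in this class, the median of the shifts is +0.8 kcal/mol, and +0.3 kcal/mol to +1.1 kcal/mol is the span of eight in ten; this step is one of the counted; it lies within that span. With a further step of the class in view, to get the barrier in the conductor-like model of toluene, add 0.8 kcal/mol to the one in the gas phase, the margin being 0.5 kcal/mol (so far does the span reach from its median); the margin is as wide as the shift scatters in the class and says nothing of a model's accuracy; more than half of the median shift is margin here (0.5 kcal/mol of 0.8 kcal/mol): the direction carries to a further step, the size much less so. On the present step 25.6 kcal/mol plus 0.8 kcal/mol comes out at 26.4 kcal/mol, while the conductor-like model of toluene gives 26.5 kcal/mol, a distance of 0.1 kcal/mol, inside the margin; the barrier in the gas phase, left as it is, lies 0.9 kcal/mol from the value computed in the conductor-like model of toluene.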